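`CO[C@H:8]1[C:1](=O)[CH:6]=[C:4]1C[Si](C)(C)C`

Look at the ring of the reactant as drawn and name what sits on each carbon. C8 carries a methoxy group and one hydrogen, and it is bonded to the carbonyl carbon C1. C6 carries one hydrogen; it is joined to C1 on one side and by a double bond to C4 on the other. C4 bears a trimethylsilylmethyl group and is also bonded to C8, which completes a four-membered ring.

The step as drawn is `CO[C@H:8]1[C:1](=O)[CH:6]=[C:4]1C[Si](C)(C)C>>CO/[CH:8]=[C:4](\C[Si](C)(C)C)[CH:6]=[C:1]=O`. As drawn, from left to right, this step is an electrocyclic ring opening of a cyclobutenone to a vinylketene.

What changes between the two sides? C1-C8 breaks. C1-C6 rises to a double bond, C4-C8 rises to a double bond, and C6-C4 drops to a single bond. The methoxy group stays on C8, and the silyl-bearing group stays on C4.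

The saddle point and the minima on both sides were optimised at B3LYP-D3(BJ)/def2-SVP in gas phase. Every other level in this case is a single point on those geometries. So two questions are open. How high is the barrier at each level? And how far does the number differ from the geometry's own level?

Barriers are counted from the reactant at its lowest located minimum; unless something else is named they are given in electronic energy, in the gas phase, at B3LYP-D3(BJ)/def2-SVP. Start at home: the calculation finds a 22.8 kcal/mol barrier in electronic energy above the reactant at its lowest located minimum at B3LYP-D3(BJ)/def2-SVP in the gas phase. Beside it stands a -0.9 kcal/mol reaction energy in electronic energy between the separate, relaxed molecules of the two sides at B3LYP-D3(BJ)/def2-SVP in the gas phase.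

What barrier comes out at B3LYP/def2-SVP? The single point carries a 23.2 kcal/mol barrier in electronic energy above the reactant at its lowest located minimum at B3LYP/def2-SVP//B3LYP-D3(BJ)/def2-SVP in the gas phase. With it comes a 0.1 kcal/mol reaction energy in electronic energy between the separate, relaxed molecules of the two sides at B3LYP/def2-SVP//B3LYP-D3(BJ)/def2-SVP in the gas phase. And the shift? In electronic energy in the gas phase, the change from B3LYP-D3(BJ)/def2-SVP to B3LYP/def2-SVP//B3LYP-D3(BJ)/def2-SVP moves the barrier, counted from the reactant at its lowest located minimum, by 0.4 kcal/mol, which counts as about the same.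

And at B3LYP/6-31G(d), with another basis set? Its single point carries a 23.7 kcal/mol barrier in electronic energy above the reactant at its lowest located minimum at B3LYP/6-31G(d)//B3LYP-D3(BJ)/def2-SVP in the gas phase. Beside it you find a 2.0 kcal/mol reaction energy in electronic energy between the separate, relaxed molecules of the two sides at B3LYP/6-31G(d)//B3LYP-D3(BJ)/def2-SVP in the gas phase. In electronic energy in the gas phase, the change from B3LYP-D3(BJ)/def2-SVP to B3LYP/6-31G(d)//B3LYP-D3(BJ)/def2-SVP moves the barrier, counted from the reactant at its lowest located minimum, by 1.0 kcal/mol, which counts as about the same.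

Then ωB97X-D/def2-SVP: what does it make of this saddle point? You get a 27.3 kcal/mol barrier in electronic energy above the reactant at its lowest located minimum at ωB97X-D/def2-SVP//B3LYP-D3(BJ)/def2-SVP in the gas phase. With it comes a 3.6 kcal/mol reaction energy in electronic energy between the separate, relaxed molecules of the two sides at ωB97X-D/def2-SVP//B3LYP-D3(BJ)/def2-SVP in the gas phase. In electronic energy in the gas phase, the change from B3LYP-D3(BJ)/def2-SVP to ωB97X-D/def2-SVP//B3LYP-D3(BJ)/def2-SVP raises the barrier, counted from the reactant at its lowest located minimum, by 4.6 kcal/mol.

And what of ωB97X-D/6-311+G(d,p)? Its single point carries a 25.9 kcal/mol barrier in electronic energy above the reactant at its lowest located minimum at ωB97X-D/6-311+G(d,p)//B3LYP-D3(BJ)/def2-SVP in the gas phase. Beside it stands a 2.3 kcal/mol reaction energy in electronic energy between the separate, relaxed molecules of the two sides at ωB97X-D/6-311+G(d,p)//B3LYP-D3(BJ)/def2-SVP in the gas phase. In electronic energy in the gas phase, the change from B3LYP-D3(BJ)/def2-SVP to ωB97X-D/6-311+G(d,p)//B3LYP-D3(BJ)/def2-SVP raises the barrier, counted from the reactant at its lowest located minimum, by 3.1 kcal/mol.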